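Start with the bonds in `ONC(=O)C[C@@H]1C(=O)N(C[CH:7]=[CH2:2])c2c(C=C1)ccc[c:9]2>>c12c3[c:9](ccc2)[CH2:2][CH:7]CN3C([C@H](C=C1)CC(=O)NO)=O`: C2-C9 has to form, and nothing has to break. C2-C7, a double bond in the reactant, turns into a single bond in the product. The step is an attack of an aryl radical on an allyl group that makes a six-membered ring.

What sits on the reacting atoms? C9 is the ring carbon with the open valence, and it carries no hydrogen. Its neighbour in the benzene ring bears the nitrogen, and that nitrogen bears the allyl group: a methylene, then C7, then C2, the terminal methylene end. The same nitrogen belongs to the second ring, where it is bonded to a carbonyl carbon, and that ring carries the side chain with the hydroxamic acid group. In the product, C9 is bonded to C2 and the radical centre sits on C7.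

Now the open questions. How close do C2 and C9 come at the saddle point? The optimised structure has C2-C9 at 2.32 Å at the transition state, against a C2-C9 distance of 1.51 Å at the end of the path. And what about the double bond? Set the three pictures side by side and you see a C2-C7 distance of 1.32 Å at the path's reactant end, a C2-C7 distance of 1.34 Å at the saddle and a C2-C7 distance of 1.49 Å at the product end.

So how high is the barrier? For the energies, barriers count from the minimum at the start of the path, as gas-phase electronic energy. Behind geometries and energies stands OrbMol v2 (a neural network potential). For this step the calculation yields a barrier that comes to 5.5 kcal/mol. And where does the step finish? For the whole step you get a -39.2 kcal/mol reaction energy from the first minimum to the last. The barrier comes from one initial conformer. The potential mimics ωB97M-V in def2-TZVPD.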